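Groups at the reacting atoms, as drawn in `N/[CH:8]=[C:9](\O)[CH2:6][CH:3]=O>>N[CH:8]([CH:3]=O)[C:9](O)=[CH2:6]`: C8 carries an amino group and one hydrogen, C9 a hydroxyl group, C6 two hydrogens, and C3 one hydrogen and a doubly bonded oxygen. What is called its class here: steps of two public data sets, computed anew, whose bonds form, break and change in order between the same elements and in the same pattern as this one's.

Reading the reactant along its chain: C8 is double-bonded to C9, C9 is single-bonded to C6, and C6 is single-bonded to C3. That makes a straight chain of four carbons with no ring anywhere. There is an aldehyde at the C3 end and, at the other end, a carbon-carbon double bond with a heteroatom on each of its carbons: nitrogen on C8, oxygen on C9. C6 is a methylene between the double bond and the aldehyde carbon, and it is the one saturated carbon of the chain.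

What has to change: the aldehyde carbon C3 leaves C6 and ends up on C8, the carbon on the other side of C9. C3-C8 forms and C6-C3 breaks, one bond of each kind, both between carbons. C6-C9 rises to a double bond and C9-C8 drops to a single bond. All four changing bonds are carbon-carbon bonds: no hydrogen changes its carbon, and the bonds to nitrogen and to both oxygens stay as drawn. At the saddle point the reacting atoms C3, C6, C9 and C8 make a ring of four atoms.

The product's carbon chain is also unbranched. C8 is now a saturated carbon with four different substituents: the amino group, its hydrogen, the aldehyde carbon C3, and C9. C9 keeps the hydroxyl group and now bears a terminal methylene, C6, through its double bond.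

Counted from the minimum at the reactant end of the path: electronic energies, gas phase, geometries from B3LYP-D3(BJ)/def2-SVP throughout. At M06-2X/def2-TZVP this step's barrier is 53.2 kcal/mol, at ωB97M-V/def2-TZVP 53.8 kcal/mol: a move by +0.6 kcal/mol. In its class, 808 steps computed alike, the same change comes to +0.4 kcal/mol in the median and to between -1.1 kcal/mol and +2.2 kcal/mol in eight of ten: this step lies inside that span. The class's median move, +0.4 kcal/mol, is small: what counts on a next step of this class computed alike is the allowance: the barrier at M06-2X/def2-TZVP with the median added came within 1.8 kcal/mol of the barrier at ωB97M-V/def2-TZVP in eight of ten or more of these steps. For this step too the sum came within the allowance: 53.6 kcal/mol, 0.2 kcal/mol from its barrier at ωB97M-V/def2-TZVP; with nothing added the two barriers lie 0.6 kcal/mol apart; this step is itself among the 808 steps counted.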